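The forecaster saw the structures, the bonds that change, the level, the medium and what was asked. It saw no number of the calculation. I start where it started, with the drawing: `C[C:2](C)=[C:1]=O.CO[C:3]#[C:7]C>>CO[C:3]1=[C:7](C)[C:2](C)(C)[C:1]1=O`. The step drawn here, read from left to right, is a [2+2] cycloaddition of a ketene with an alkyne to a cyclobutenone. Partner A is `C[C:2](C)=[C:1]=O`, which bears C1 and C2, and partner B is `C[C:7]#[C:3]OC`, which bears C3 and C7.

I read the atoms one by one. C1 carries the carbonyl oxygen. C2 carries two methyl groups. C3 carries the methoxy group, and C7 carries one methyl group. Two bonds form: C1-C3 and C2-C7. C2-C1 drops to a single bond. C3-C7 is drawn triple on the left and double on the right. The product holds a four-membered ring. That much I can commit to from the drawing alone.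

Now I retrace the forecaster's reasoning. The forecaster reasoned that the two bonds would form in one kinetic step with strongly unequal timing. It expected C1 to bond first, since C1 would offer the low-lying empty orbital. It expected C2 to be engaged only late, when the alkyne would swing around to close the ring. It thought the methoxy group would make C7 the electron-rich end of the alkyne. It reasoned that electronic preference would then send C7 toward C1. It reasoned that the drawn pairing of C3 with C1 would run against that preference. So it argued that the polar stabilisation of a ketene addition would be largely absent. It concluded that the transition state should stay compact and balanced, with C1-C3 still the shorter bond. The forecaster judged that the methyl groups on C2 and C7 would hinder the approach. It expected those effects to push the barrier up. It also thought the lost freedom of a bimolecular process would add to the free energy cost. It pictured one bond well developed and the other barely begun. It concluded with a value for the barrier, a value for each of the two lengths, and a central transition state.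

I leave those commitments there and turn to the calculation. I need a saddle point to talk about. The calculation locates one with a single imaginary frequency of 327i cm-1.

I take the bond between the two methyl-bearing carbons. The optimised structure has C2-C7 at 2.88 Å at the transition state. The forecast of 2.55 Å for C2-C7 came out 0.33 Å too short. Now the bond at the carbonyl carbon. The same structure has C1-C3 at 1.80 Å. The forecast of 1.95 Å for C1-C3 came out 0.15 Å too long, which counts as a hit. Following the path to its finish, I meet C2-C7 at 1.54 Å at the product end of the path and C1-C3 at 1.49 Å.

Lengths are one ruler, and I want a second. Bond orders are Wiberg bond orders in the IAO basis and charges are IAO charges, at B3LYP-D3(BJ)/def2-SVP. At the saddle point I read a bond order of 0.10 for C2-C7 at the transition state and a bond order of 0.48 for C1-C3. The two drawn multiple bonds stand at a bond order of 1.51 for C2-C1 and a bond order of 2.15 for C3-C7. C2-C7 has made 11% of its change in bond order, and C1-C3 has made 47% of its change in bond order. On average the two forming bonds stand at 29% of their change in bond order. The blind forecast that the transition state would be central does not hold: the saddle point is early.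

Which orbital pair lies closer? The gap from the HOMO of partner B to the LUMO of partner A at B3LYP-D3(BJ)/def2-SVP, 5.3 eV, is smaller than the gap from the HOMO of partner A to the LUMO of partner B at B3LYP-D3(BJ)/def2-SVP, 7.4 eV. And the charge? Partner B has given up 0.26 e of charge at the transition state, and partner A has taken up 0.26 e of charge at the transition state.

Now I am ready for energies. Energies are given in free energy (low modes after Grimme, 1 atm) at ωB97M-V/def2-TZVP//B3LYP-D3(BJ)/def2-SVP in the gas phase, unless something else is named, and a barrier is counted from the complex of the two partners. Bending the molecules has a price. Partner A needs 24.7 kcal/mol of electronic energy to distort partner A into its transition-state shape at B3LYP-D3(BJ)/def2-SVP in the gas phase. Partner B needs 7.2 kcal/mol of electronic energy to distort partner B into its transition-state shape at B3LYP-D3(BJ)/def2-SVP in the gas phase. The bent pair then has an electronic interaction energy of -17.3 kcal/mol between the two distorted partners at the transition state at B3LYP-D3(BJ)/def2-SVP in the gas phase. The 24.7 kcal/mol of electronic energy to distort partner A, the 7.2 kcal/mol of electronic energy to distort partner B and the electronic interaction energy of -17.3 kcal/mol between them add up to the barrier of 14.6 kcal/mol in electronic energy above the separated molecules at B3LYP-D3(BJ)/def2-SVP in the gas phase.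

I look at the two ends of the path. Between them lies a -46.8 kcal/mol reaction energy in free energy (low modes after Grimme, 1 atm) between the minima at the two ends of the path at ωB97M-V/def2-TZVP//B3LYP-D3(BJ)/def2-SVP in the gas phase.

One height remains. The calculation arrives at a barrier in free energy (low modes after Grimme, 1 atm) above the complex of the two partners at ωB97M-V/def2-TZVP//B3LYP-D3(BJ)/def2-SVP in the gas phase that comes to 25.5 kcal/mol. The blind forecast of 28.0 kcal/mol for the barrier in free energy (low modes after Grimme, 1 atm) above the complex of the two partners at ωB97M-V/def2-TZVP//B3LYP-D3(BJ)/def2-SVP in the gas phase came out 2.5 kcal/mol too high.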